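The bonds to be made and broken are read from the labelled reaction `F[C:5]([CH:1]=[CH2:6])=[CH2:9].C1CC1[CH:4]=[O:7]>>F[C:5]1=[CH:1][CH2:6][C@H:4](C2CC2)[O:7][CH2:9]1`. As drawn, from left to right, this step is a hetero-Diels-Alder reaction of a diene with a heterodienophile. The diene is a chain of four carbons, C9, C5, C1 and C6, with two double bonds, C5-C9 and C6-C1, joined through the single bond C1-C5. Its two ends, C6 and C9, are methylene groups. The inner carbon C5 bears the fluorine atom, and the inner carbon C1 bears one hydrogen. C9 is therefore the methylene end attached to the fluorine-bearing carbon, and C6 is the end attached to C1. The heterodienophile is an aldehyde: its carbon C4 bears one hydrogen and a cyclopropyl group and is doubly bonded to the oxygen O7. Two bonds form: C6-C4 joins a methylene end of the diene to the aldehyde carbon, and C9-O7 joins the other methylene end to the oxygen. Three bonds, C6-C1, C5-C9 and C4-O7, each drop to a single bond, and C1-C5 rises to a double bond. No bond breaks outright. The transition state is exo, and at this saddle point the reacting atoms form a ring of six atoms. The product contains a new six-membered ring of five carbons and one oxygen. In this ring, the fluorine stands on the double bond C1-C5, O7 is an ether oxygen between C4 and C9, and C4 bears the cyclopropyl group and one hydrogen, with one configuration drawn. Electronic energies in the gas phase, barriers from the separated molecules; both levels on geometries from B3LYP-D3(BJ)/def2-SVP. Between B3LYP-D3(BJ)/def2-SVP and B3LYP-D3(BJ)/def2-TZVP this step's barrier moves by +2.6 kcal/mol: from 28.6 kcal/mol to 31.2 kcal/mol. That move has a median of +3.9 kcal/mol in its class (638 steps computed alike) and runs from +3.0 kcal/mol to +4.9 kcal/mol in eight of ten: this step lies under the lower end of that span. For a next step of this class computed alike: add the class's median to the barrier at B3LYP-D3(BJ)/def2-SVP and allow for 1.0 kcal/mol: so near the sum came to the barrier at B3LYP-D3(BJ)/def2-TZVP in eight of ten or more of these steps. On this step itself 28.6 kcal/mol with the median added gives 32.5 kcal/mol, 1.3 kcal/mol from the 31.2 kcal/mol at B3LYP-D3(BJ)/def2-TZVP: outside that allowance.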